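What could the forecaster see? The drawn reaction: `c1(N)c(C(OCC)=O)c2[c:9](o1)[c:12]([cH:7][c:4]([O:8][C:6](C)(C)[CH:10]=[CH2:1])[c:3]2C)C>>C[C:6](C)=[CH:10][CH2:1][C@H:7]1[C:12](=[c:9]2oc(c(c2=[C:3]([C:4]1=[O:8])C)C(OCC)=O)N)C`. What could it not see? Any number of the calculation.

The change drawn is a Claisen shift of an allyl aryl ether.

What can be read off the drawing? In the reactant O8 joins the ring carbon C4 to C6, which bears two methyl groups and the vinyl carbons C10 and C1. C7 is a ring carbon with one hydrogen, set between C4 and C12. As drawn, C6-O8 breaks and C1-C7 forms. In the product C7 bears the chain through C1, C10 and C6, C4 carries O8 as a carbonyl oxygen, C1-C10 has dropped to a single bond, and C10 and C6 share a double bond.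

What should such a step cost? The forecaster reasoned that the ring would give up its benzene character and that this cost should be felt in the transition state. It expected several features to lower the barrier. The two methyl groups on C6 should make C6-O8 a weak tertiary bond and should stabilise positive charge on the allyl fragment. The forecaster also thought that the aminofuran ring should make C7 more nucleophilic, though the ester group should temper this.

What should the transition state look like? The forecaster pictured something like an allyl cation paired with an aryloxide. It reasoned that the tertiary centre should let C6-O8 stretch further than in the unsubstituted case. It expected C1-C7 to be slightly longer than the breaking bond, because C1 should only be beginning to engage C7 and the dearomatised product should be high in energy, though this last reason mistakenly runs Hammond's postulate backwards: a high-energy product points to a later transition state with a shorter forming bond.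

What kind of numbers can answer these questions? A neural network potential named OrbMol v2 gave both geometries and energies. Gas-phase electronic energy is meant, counted from the minimum at the start of the path.

So how high is the saddle point? The computation shows a barrier of 32.6 kcal/mol. The blind guess of 29.0 kcal/mol for the barrier lies 3.6 kcal/mol under the calculated value. The step as a whole carries a 4.3 kcal/mol reaction energy from the first minimum to the last. The path was traced from a single starting conformer.

How do the bonds look at the saddle point? The Wiberg bond orders were computed with GFN2-xTB. The two bonds drawn as changing show a C1-C7 bond order of 0.35 at the saddle and a C6-O8 bond order of 0.31. On the oxygen side and in the allyl chain come an O8-C4 bond order of 1.41, a C10-C6 bond order of 1.38 and a C1-C10 bond order of 1.49. And the ring that carries C7? Its bonds around C4 and C7 show a C4-C7 bond order of 1.19, a C7-C12 bond order of 1.24 and a C4-C3 bond order of 1.20. Beside them stands a C12-C9 bond order of 1.49.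

What of the distances themselves? Take the carbon-oxygen bond that breaks. The optimised structures have a C6-O8 distance of 1.45 Å at the path's reactant end and C6-O8 at 2.06 Å at the transition state. The forecast of 2.40 Å for C6-O8 is 0.34 Å longer than the calculated value.

And the carbon-carbon bond that forms? Its two distances are C1-C7 at 1.56 Å at the product end of the path and C1-C7 at 2.14 Å at the saddle point. The guess of 2.45 Å for C1-C7 is 0.31 Å longer than the calculated value. The potential aims to copy ωB97M-V/def2-TZVPD. A fit to DFT on like steps lowered the energy of the saddle point by three tenths of a kcal/mol.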